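`Br[C:9]#[N+:4][O-:1].C1COC([C:3]#[N:6])O1`

Notes to self: which number counts as "the barrier" for this step?

Start with what is drawn. The bromine sits on C9, which is triple-bonded to N4; N4 carries a formal plus and its neighbour O1 a formal minus. On the other partner, C3 is triple-bonded to N6, and C3 is attached to a ring carbon that bears two oxygens. That ring has five atoms, and two of them are oxygen.

The reaction as drawn: `Br[C:9]#[N+:4][O-:1].C1COC([C:3]#[N:6])O1>>Br[c:9]1[n:4][o:1][c:3](C2OCCO2)[n:6]1`

Two bonds form, C9-N6 and O1-C3. C9-N4 and N6-C3 are triple on the left and ring bonds on the right. The product holds a new ring of five atoms, with the bromine still in place and the ring with two oxygens as its substituent.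

The step drawn here, read from left to right, is a 1,3-dipolar cycloaddition of a nitrile oxide to a cyano group.

So what needs pinning down? How high is the barrier, from which zero is it counted, and how far does the number move with the zero, the level and the medium?

Unless something else is named, an energy here is an electronic energy at ωB97M-V/def2-TZVP on geometries from B3LYP-D3(BJ)/def2-SVP in the gas phase and a barrier is counted from the separated molecules. For the saddle point joining these two partners, the calculation gives an 11.2 kcal/mol barrier above the separated molecules, in electronic energy at ωB97M-V/def2-TZVP//B3LYP-D3(BJ)/def2-SVP in the gas phase.

Now the zero. The other candidate is the complex of the two partners, the minimum at the reactant end of the path. The same saddle point then stands at a 16.5 kcal/mol barrier above the complex of the two partners, in electronic energy at ωB97M-V/def2-TZVP//B3LYP-D3(BJ)/def2-SVP in the gas phase.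

How far apart do the two zeros lie on the level used for the geometries? Counted from the complex of the two partners the barrier in electronic energy at B3LYP-D3(BJ)/def2-SVP in the gas phase is 6.5 kcal/mol higher than counted from the separated molecules. Keep basis-set superposition in mind: with a double-zeta basis, partners that sit close use each other's basis functions, so the complex and the saddle point both come out a few kcal/mol too low relative to the separated molecules.

Next comes the level, with the structures left untouched. One set of structures, the saddle point and the minima on both sides as optimised at B3LYP-D3(BJ)/def2-SVP, gives a barrier in electronic energy above the separated molecules in the gas phase of 8.2 kcal/mol at B3LYP-D3(BJ)/def2-SVP, 5.7 kcal/mol at B3LYP-D3(BJ)/6-31G(d), 14.2 kcal/mol at ωB97X-D/def2-TZVP and 11.2 kcal/mol at ωB97M-V/def2-TZVP. Written as a shift, from B3LYP-D3(BJ)/def2-SVP to B3LYP-D3(BJ)/6-31G(d)//B3LYP-D3(BJ)/def2-SVP the barrier, counted from the separated molecules, falls by 2.5 kcal/mol; both barriers are in electronic energy in the gas phase. Likewise, from B3LYP-D3(BJ)/def2-SVP to ωB97X-D/def2-TZVP//B3LYP-D3(BJ)/def2-SVP the barrier, counted from the separated molecules, rises by 6.0 kcal/mol; both barriers are in electronic energy in the gas phase.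

Last come the continuum models: two solvents, two models each. In the calculation, going from the gas phase to a conductor-like polarizable continuum model of acetonitrile at B3LYP-D3(BJ)/def2-SVP, in electronic energy, raises the barrier, counted from the separated molecules, by 3.7 kcal/mol. With the second model of that solvent, going from the gas phase to the SMD (solvation model based on density) continuum model of acetonitrile at B3LYP-D3(BJ)/def2-SVP, in electronic energy, raises the barrier, counted from the separated molecules, by 2.9 kcal/mol. Turning to the other solvent, going from the gas phase to a conductor-like polarizable continuum model of toluene at B3LYP-D3(BJ)/def2-SVP, in electronic energy, raises the barrier, counted from the separated molecules, by 2.0 kcal/mol. With its second model, going from the gas phase to the SMD (solvation model based on density) continuum model of toluene at B3LYP-D3(BJ)/def2-SVP, in electronic energy, raises the barrier, counted from the separated molecules, by 1.6 kcal/mol.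

Where does the step lead?

The step shows a reaction energy of -55.9 kcal/mol between the minima at the two ends of the path, in electronic energy at B3LYP-D3(BJ)/def2-SVP in the gas phase.

The path also carries a reaction energy of -61.6 kcal/mol between the minima at the two ends of the path, in electronic energy at ωB97M-V/def2-TZVP//B3LYP-D3(BJ)/def2-SVP in the gas phase.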